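`[CH3:2][OH:7].COC[C:3](c1cccc(C(F)(F)F)c1)=[O:6]`

The one position that varies here is the group on C3, the carbonyl carbon of a ketone. Five groups are tried there: 3-(trifluoromethyl)phenyl, 4-fluorophenyl, 4-(trifluoromethyl)phenyl, 3-chlorophenyl and 2-chlorophenyl. The other group on C3 is always the methoxymethyl chain, and the second molecule is always methanol, `CO`. How high is the barrier in each member, what changes along with it, and how far has each bond come at the transition state? Those questions are open, and the bonds have to be settled before any of them.

Which bonds change? The labelled reaction of the 3-(trifluoromethyl)phenyl member is `[CH3:2][OH:7].COC[C:3](c1cccc(C(F)(F)F)c1)=[O:6]>>[CH2:2]=[O:7].COC[C@@H:3](c1cccc(C(F)(F)F)c1)[OH:6]`. The other four members carry another ring and the same labels. Methanol gives H2 from its carbon and H7 from its oxygen to the ketone. Two bonds form, H2-C3 and H7-O6. Two bonds break, H2-C2 and O7-H7. C2-O7 rises to a double bond, and C3-O6 drops to a single bond. All of these changes belong to the same step, and it leaves formaldehyde, `C=O`, beside a secondary alcohol.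

Where do the members differ? Every ring is bonded directly to C3, and each substituent stands on that ring, outside the reacting atoms. By place, they make three groups. In the 2-chlorophenyl member, `COCC(=O)c1ccccc1Cl`, the chlorine stands on the ring carbon next to the point of attachment. The 3-(trifluoromethyl)phenyl and 3-chlorophenyl members have their group one ring atom beyond that. The 4-fluorophenyl and 4-(trifluoromethyl)phenyl members have theirs opposite the point of attachment.

How high are the barriers? Energies are given in electronic energy at ωB97M-V/def2-TZVP//B3LYP-D3(BJ)/def2-SVP in the gas phase, unless something else is named, and a barrier is counted from the separated molecules. Setting two members side by side, the barrier in electronic energy above the separated molecules at ωB97M-V/def2-TZVP//B3LYP-D3(BJ)/def2-SVP in the gas phase for the 3-(trifluoromethyl)phenyl member, 30.7 kcal/mol, and that for the 4-fluorophenyl member, 31.7 kcal/mol, are about the same. Across another pair, the barrier in electronic energy above the separated molecules at ωB97M-V/def2-TZVP//B3LYP-D3(BJ)/def2-SVP in the gas phase for the 3-chlorophenyl member, 30.8 kcal/mol, is lower than that for the 4-(trifluoromethyl)phenyl member, 32.2 kcal/mol. The ring with its chlorine next to the point of attachment comes out at a 31.4 kcal/mol barrier in electronic energy above the separated molecules at ωB97M-V/def2-TZVP//B3LYP-D3(BJ)/def2-SVP in the gas phase for the 2-chlorophenyl member. The series spans a range of 1.5 kcal/mol between the lowest and the highest value of the barrier in electronic energy above the separated molecules at ωB97M-V/def2-TZVP//B3LYP-D3(BJ)/def2-SVP in the gas phase in the series.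

Which other quantity changes from member to member? The reaction energy is the one to ask about now. In rising order of the reaction energy in electronic energy between the separate, relaxed molecules of the two sides at ωB97M-V/def2-TZVP//B3LYP-D3(BJ)/def2-SVP in the gas phase: the 2-chlorophenyl member, 1.8 kcal/mol; the 3-chlorophenyl member, 5.0 kcal/mol, and the 3-(trifluoromethyl)phenyl member, 5.9 kcal/mol, and the 4-(trifluoromethyl)phenyl member, 5.9 kcal/mol, about the same; the 4-fluorophenyl member, 7.8 kcal/mol.

How far has each bond come at the transition state? The bond orders are of Wiberg's kind, in the IAO basis, at B3LYP-D3(BJ)/def2-SVP. The transition state is central in all five members. The new bond to H7 is the one to compare across the members: in rising order of the share of its change in bond order that H7-O6 has made at the transition state: the 2-chlorophenyl member, 50%; the 3-(trifluoromethyl)phenyl member, 56%, and the 3-chlorophenyl member, 57%, and the 4-(trifluoromethyl)phenyl member, 58%, and the 4-fluorophenyl member, 58%, about the same. As a distance, in rising order of the length of H7-O6 at the transition state: the 4-(trifluoromethyl)phenyl member, 1.14 Å, and the 4-fluorophenyl member, 1.14 Å, and the 3-(trifluoromethyl)phenyl member, 1.15 Å, and the 3-chlorophenyl member, 1.15 Å, about the same; the 2-chlorophenyl member, 1.20 Å. On the other side of H7, in rising order of the length of O7-H7 at the transition state: the 2-chlorophenyl member, 1.18 Å; the 3-(trifluoromethyl)phenyl member, 1.24 Å, and the 3-chlorophenyl member, 1.24 Å, and the 4-(trifluoromethyl)phenyl member, 1.24 Å, and the 4-fluorophenyl member, 1.25 Å, about the same.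

And what of H2, the hydrogen passing between the two carbons? For this atom, H2-C2 and H2-C3 are about equally far along at the transition state of the 3-(trifluoromethyl)phenyl member. The optimised structure has H2-C3 measuring 1.35 Å at the transition state of the 3-(trifluoromethyl)phenyl member and H2-C2 measuring 1.33 Å.

What is particular about the ring with its chlorine next to the point of attachment? At the transition state of the 2-chlorophenyl member, H2-C3, H7-O6, H2-C2 and O7-H7 are about equally far along. In this structure, O7-H7 has made 50% of its change in bond order at the transition state of the 2-chlorophenyl member, and H2-C2 has made 50% of its change in bond order. Around H2, the calculation finds H2-C3 measuring 1.35 Å and H2-C2 measuring 1.33 Å.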